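`Brc1ccc([C:5]([CH:10]=[C:7]=[O:4])=[O:1])cc1.[CH:6]#[CH:8]>>Brc1ccc(-[c:5]2[cH:10][c:7](=[O:4])[cH:8][cH:6][o:1]2)cc1`

`CC(=O)OC[C:5](=[O:1])[CH:10]=[C:7]=[O:4].[CH:6]#[CH:8]>>CC(=O)OC[c:5]1[o:1][cH:6][cH:8][c:7](=[O:4])[cH:10]1`

As drawn, from left to right, either reaction is a [4+2] cycloaddition of an alpha-oxoketene with an alkyne to a 4H-pyran-4-one.

What stays the same in both reactions is the reacting framework. The 4-bromophenyl member and the acetoxymethyl member each start from a ketene unit in which C7 is double-bonded to both C10 and O4, and C10 is attached to the ketone carbon C5, which bears the carbonyl oxygen O1. The partner in each is acetylene, with C6 and C8 joined by a triple bond. Two bonds form: O1-C6 and C7-C8. No bond breaks. In the drawn product O1-C5 drops to a single bond, C5-C10 rises to a double bond, C10-C7 drops to a single bond, and C6-C8 is a double bond in place of the triple bond. The one group that is changed stands on C5: in the 4-bromophenyl member, a benzene ring with bromine para to the point of attachment; in the acetoxymethyl member, a methylene carbon that bears an acetate oxygen. C5 itself forms neither new bond; it is directly bonded to O1, which forms O1-C6. Each product is a six-membered ring with one ring oxygen. Its atoms run O1, C5, C10, C7, C8, C6, and O4 remains a carbonyl oxygen on C7.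

One set of geometries, from B3LYP-D3(BJ)/def2-SVP, serves both levels; the kind of energy and the medium stay the same throughout: electronic energy, in the gas phase; which barrier is the lower is said only for gaps over 1.0 kcal/mol; a barrier means, for both members, the height above the separated molecules. The 4-bromophenyl member comes to a barrier of 14.6 kcal/mol at B3LYP-D3(BJ)/def2-SVP, the acetoxymethyl member to one of 15.9 kcal/mol, a gap of 1.3 kcal/mol with the 4-bromophenyl member as the lower. At B3LYP-D3(BJ)/def2-TZVP the calculation gives 17.8 kcal/mol for the 4-bromophenyl member and 18.8 kcal/mol for the acetoxymethyl member; at 1.0 kcal/mol apart the two are too close to call. Between B3LYP-D3(BJ)/def2-SVP and B3LYP-D3(BJ)/def2-TZVP the two barriers move by +3.2 kcal/mol (the 4-bromophenyl member) and +2.9 kcal/mol (the acetoxymethyl member); with its sign, as the acetoxymethyl member's barrier less the 4-bromophenyl member's, the gap reads +1.3 kcal/mol and then +1.0 kcal/mol: a move of 0.3 kcal/mol. Among 301 counted pairs that 218 reactions of the class form, 3.6 kcal/mol is the median size of a barrier's move and 0.3 kcal/mol that of a gap's; eight of ten gaps move by 0.6 kcal/mol or less; among the 196 pairs with a called gap at B3LYP-D3(BJ)/def2-SVP the order is the same at B3LYP-D3(BJ)/def2-TZVP for 179, the other way round for none and too close to call for 17; this pair is among those counted. With a further pair of the class in view, the gap at B3LYP-D3(BJ)/def2-SVP stands for the gap at B3LYP-D3(BJ)/def2-TZVP, give or take 0.6 kcal/mol in eight cases of ten; the barriers themselves move at least twice as far: 3.6 kcal/mol in the median against 0.3 kcal/mol; these numbers are on the change of level alone, not on how true either level is. Here the gap moves by 0.3 kcal/mol, which is within the allowance of 0.6 kcal/mol; the pair's order, called at B3LYP-D3(BJ)/def2-SVP, comes too close to call at B3LYP-D3(BJ)/def2-TZVP.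

How often such an estimate holds was counted on some computed cases of the class; for further cases it may hold less often.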